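Which bonds have to be made and broken, and between which named atoms, in `CCC[C@H:2]([CH3:4])[O:8][C:3](C)=[O:1]>>CCC[CH:2]=[CH2:4].C[C:3](=[O:8])[OH:1]`?

As drawn, from left to right, this step is an ester pyrolysis (syn elimination of an acid from a carboxylic or carbonic ester).

H4-O1 has to be made, and H4-C4 and C2-O8 have to be broken: one bond forms and two break. Three further bonds change their order. C4-C2 rises to a double bond, O8-C3 rises to a double bond, and C3-O1 drops to a single bond.

The reactant `CCC[C@H:2]([CH3:4])[O:8][C:3](C)=[O:1]` is an acetate ester of a secondary alcohol with a five-carbon chain. C2 is the reacting carbon on the alcohol side. It is a stereocentre as drawn and bears one hydrogen, a propyl chain, the methyl carbon C4 and the ester oxygen O8. H4 is one of the three hydrogens on C4. The methylene carbon of the propyl chain is also bound to C2, and it keeps its hydrogens in this step. C3 is the carbonyl carbon of the ester: it bears a methyl group, the singly bound O8 and the doubly bound O1. At the saddle point the reacting atoms form a ring of six atoms: C4, C2, O8, C3, O1 and H4, in that sequence.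

Two molecules leave the step. `[CH2:4]=[CH:2]CCC` is a terminal alkene: C4 now bears two hydrogens, C2 bears one hydrogen and the propyl chain, and the stereocentre at C2 is gone. `C[C:3](=[O:8])[OH:1]` is acetic acid, with O8 as its carbonyl oxygen and O1 as its hydroxyl oxygen, bearing H4.

Both barriers are electronic energies in the gas phase, counted from the reactant at its lowest located minimum, on geometries from B3LYP-D3(BJ)/def2-SVP. Between B3LYP/def2-SVP and B3LYP-D3(BJ)/def2-SVP this step's barrier moves by +0.7 kcal/mol: from 45.7 kcal/mol to 46.4 kcal/mol. In its class, 48 steps computed alike, the same change comes to -0.4 kcal/mol in the median and to between -1.2 kcal/mol and +0.4 kcal/mol in eight of ten: this step lies over the upper end of that span. Between B3LYP/def2-SVP and B3LYP-D3(BJ)/def2-SVP the class's median move is small, -0.4 kcal/mol: on a next step of this class computed alike it is the allowance that counts: 0.8 kcal/mol around the barrier at B3LYP/def2-SVP with the median added, as in eight of ten or more of these steps. Tried on this step: 45.3 kcal/mol expected, 46.4 kcal/mol found at B3LYP-D3(BJ)/def2-SVP: off by 1.1 kcal/mol, outside the allowance.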